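`C[O:6]/[C:2](C)=[C:4](/N)[C:9]#N`

The bonds to make and break run among O6, C9, C4 and C2, and you read them off this step: `C[O:6]/[C:2](C)=[C:4](/N)[C:9]#N>>C[O:6][C:9]#N.C[C:2]#[C:4]N`. This step is classed by the bonds that change in it: a carbon-oxygen bond forms, a carbon-carbon bond breaks, a carbon-oxygen bond breaks and a carbon-carbon double bond becomes a triple bond; the other members are steps that start from one molecule, taken from a public data set and computed anew, that share this pattern. Membership goes by the changing bonds and by which of them share an atom, not by what else the molecule bears; the largest member has 10 non-hydrogen atoms. What are you looking at? The reactant is a single molecule, an alkene whose double-bonded carbons are C2 and C4. C2 bears a methyl group and the methoxy oxygen O6; C4 bears an amino group and C9, the carbon of a cyano group. As drawn, O6 and C9 stand on the same side of the C2-C4 double bond, and the amino group stands across from O6. Which bonds are lost? C2-O6 breaks, and C4-C9 breaks. Which bonds are new? O6-C9 forms, and C2-C4 rises to a triple bond. How are the reacting atoms linked at the saddle point? There O6, C2, C4 and C9 form a ring of four atoms. Two molecules come out of the step. In the first, the cyano carbon C9 now bears the methoxy oxygen O6. The second is an alkyne, in which C2 now bears just its methyl group and C4 just its amino group. Geometries from B3LYP-D3(BJ)/def2-SVP; on them electronic energies in the gas phase, barriers from the minimum at the reactant end of the path. This step's barrier reads 79.0 kcal/mol at B3LYP-D3(BJ)/def2-SVP and 84.5 kcal/mol at ωB97M-V/def2-TZVP, a move by +5.5 kcal/mol. Among the 87 steps of its class computed alike the median move is +0.3 kcal/mol; between -4.0 kcal/mol and +4.1 kcal/mol lie eight of ten: this step lies over the upper end of that span. The class's median move is small, +0.3 kcal/mol, so it is the allowance that counts; what carries over to a next step computed alike is the barrier at B3LYP-D3(BJ)/def2-SVP plus the class's median, with an allowance of 4.3 kcal/mol, as an estimate of the barrier at ωB97M-V/def2-TZVP: the sum lay that near in eight of ten or more of the steps counted. With nothing added this step's barrier at B3LYP-D3(BJ)/def2-SVP lies 5.5 kcal/mol from the one at ωB97M-V/def2-TZVP; the class's median brings it to 79.3 kcal/mol, which is 5.2 kcal/mol off: outside the allowance. This step is one of the 87 steps counted.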